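The benzyl member: `[CH:2]#[N+:8][CH2-:5].c1ccc(CC[C:3]#[CH:4])cc1>>c1ccc(CC[C:3]2=[CH:4][CH2:5][N:8]=[CH:2]2)cc1`. The (trimethylsilyl)methyl member: `[CH:2]#[N+:8][CH2-:5].C[Si](C)(C)CC[C:3]#[CH:4]>>C[Si](C)(C)CC[C:3]1=[CH:4][CH2:5][N:8]=[CH:2]1`. Read from left to right, both reactions drawn here are of one class: each is a 1,3-dipolar cycloaddition of a nitrile ylide to an alkyne.

The single change between the two structures is one group on the side chain of the alkyne: a benzyl group in the benzyl member, a (trimethylsilyl)methyl group in the (trimethylsilyl)methyl member. Each group is bonded to a methylene carbon, and that methylene carbon is bonded to C3. The methylene carbon separates the group from C3, and no atom of the group takes part in a bond change as drawn. The nitrile ylide is the same in both members: C2 carries one hydrogen and a triple bond to N8, N8 bears the positive charge and a single bond to C5, and C5 is a methylene carbon with the negative charge. The alkyne is terminal: C4 carries one hydrogen, and C3 carries the side chain. In both reactions two bonds form, C2-C3 and C5-C4, and no bond breaks as drawn. C3-C4, triple in the alkyne, is a double bond in the product. Each product holds a five-membered ring of four carbons and one nitrogen. In that ring, C2 is doubly bonded to N8, C5 is a neutral methylene carbon between N8 and C4, and the side chain stands on C3.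

The numbers compared are electronic energies at B3LYP-D3(BJ)/def2-SVP; two barriers that lie 1.0 kcal/mol or less apart count as too close to call; both media use one set of geometries, optimised in the gas phase; a barrier means, for both members, the height above the separated molecules. In the gas phase one finds a barrier of 5.4 kcal/mol for the benzyl member and of 7.4 kcal/mol for the (trimethylsilyl)methyl member: the benzyl member has the lower barrier, by 2.0 kcal/mol. In a conductor-like polarizable continuum model of acetonitrile, the benzyl member has a barrier of 8.7 kcal/mol and the (trimethylsilyl)methyl member one of 9.9 kcal/mol; between the two lies a gap of 1.2 kcal/mol, the benzyl member being the lower. The barriers move by +3.3 kcal/mol for the benzyl member and by +2.5 kcal/mol for the (trimethylsilyl)methyl member between the gas phase and the conductor-like model of acetonitrile; taken as the (trimethylsilyl)methyl member's barrier less the benzyl member's, the gap is +2.0 kcal/mol in the gas phase and +1.2 kcal/mol in the conductor-like model of acetonitrile, a move of 0.8 kcal/mol. With 164 pairs of 191 reactions of this class counted, a gap moves by 0.5 kcal/mol in the median where a barrier moves by 1.8 kcal/mol (sizes alone), and by 0.9 kcal/mol or less in eight pairs of ten; where the gap is called in the gas phase, in 113 pairs, the order holds in the conductor-like model of acetonitrile in 104, turns in none and is too close to call in 9; this pair is one of those counted. For a further pair of this class, the gap in the gas phase stands for the gap in the conductor-like model of acetonitrile, give or take 0.9 kcal/mol in eight cases of ten; against a gap's 0.5 kcal/mol, a barrier's own median move is 1.8 kcal/mol: twice as much or more; how true the continuum model is lies outside these numbers. Here the gap moves by 0.8 kcal/mol, which is within the allowance of 0.9 kcal/mol; the benzyl member has the lower barrier in the gas phase and in the conductor-like model of acetonitrile alike: the order holds.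

How often such an estimate holds was counted on some computed cases of the class; for further cases it may hold less often.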